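Let us look at which groups sit where in `Cl/[CH:8]=[CH:1]/[CH:7]=[CH2:5].Brc1ccc(C[CH:4]=[O:3])cc1>>Cl[C@@H:8]1[CH:1]=[CH:7][CH2:5][C@H:4](Cc2ccc(Br)cc2)[O:3]1`. The four-carbon chain runs C5, C7, C1, C8, with double bonds at C5-C7 and C1-C8. C5 is a bare methylene end, and C8 carries a chlorine. In the other molecule, C4 is an aldehyde carbon, double-bonded to O3 and joined to a methylene group that leads to a benzene ring with a bromine on it.

The step drawn here, read from left to right, is a hetero-Diels-Alder reaction of a diene with a heterodienophile.

Reading across the arrow, C5-C4 forms and C8-O3 forms, so a six-membered ring closes. C1-C7 rises to a double bond. C5-C7, C1-C8 and C4-O3 each drop to a single bond.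

What should we make of these partners? The forecaster reasoned that the aldehyde has only the polarity of its own carbonyl to activate it. It judged that the chlorine on C8 could not make the diene much more nucleophilic. From two such weak partners one would expect a sluggish reaction. The forecaster argued that the step would trade a strong carbonyl pi bond for an ordinary carbon-oxygen bond. It concluded that the driving force should be smaller than in an all-carbon case. It expected some gain from the chlorine standing next to the ring oxygen. One would still expect a step that runs downhill.

Before any energy goes on the board, we fix our terms. The level is ωB97M-V/def2-TZVP//B3LYP-D3(BJ)/def2-SVP in the gas phase, the energies are given in electronic energy and a barrier is counted from the separated molecules, unless something else is named.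

The endo saddle point has a 21.8 kcal/mol barrier in electronic energy above the separated molecules at ωB97M-V/def2-TZVP//B3LYP-D3(BJ)/def2-SVP in the gas phase. The blind forecast of 31.0 kcal/mol for the barrier in electronic energy above the separated molecules at ωB97M-V/def2-TZVP//B3LYP-D3(BJ)/def2-SVP in the gas phase turned out 9.2 kcal/mol too high.

Now we take the kinds of energy one at a time. The vibrational correction brings us to a 24.4 kcal/mol barrier in electronic energy with zero-point energy above the separated molecules at ωB97M-V/def2-TZVP//B3LYP-D3(BJ)/def2-SVP in the gas phase.

The enthalpy of activation is the enthalpy difference between the saddle point and the separated molecules, with zero-point energy, thermal energy and the pressure-volume term included. For this quantity we write a 23.2 kcal/mol barrier in enthalpy above the separated molecules at ωB97M-V/def2-TZVP//B3LYP-D3(BJ)/def2-SVP in the gas phase.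

The next entry on the board is a 38.8 kcal/mol barrier in free energy (harmonic, 1 atm) above the separated molecules at ωB97M-V/def2-TZVP//B3LYP-D3(BJ)/def2-SVP in the gas phase. Grimme's treatment of the low modes gives a 39.3 kcal/mol barrier in free energy (low modes after Grimme, 1 atm) above the separated molecules at ωB97M-V/def2-TZVP//B3LYP-D3(BJ)/def2-SVP in the gas phase.

Then we change the standard state. The harmonic treatment gives a 36.9 kcal/mol barrier in free energy (harmonic, 1 M) above the separated molecules at ωB97M-V/def2-TZVP//B3LYP-D3(BJ)/def2-SVP in the gas phase. The Grimme treatment gives a 37.5 kcal/mol barrier in free energy (low modes after Grimme, 1 M) above the separated molecules at ωB97M-V/def2-TZVP//B3LYP-D3(BJ)/def2-SVP in the gas phase.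

Where does the step lead? The path closes with a -22.6 kcal/mol reaction energy in electronic energy between the minima at the two ends of the path at ωB97M-V/def2-TZVP//B3LYP-D3(BJ)/def2-SVP in the gas phase. We also note a -21.7 kcal/mol reaction energy in electronic energy between the minima at the two ends of the path at B3LYP-D3(BJ)/def2-SVP in the gas phase. The two sides show a -30.0 kcal/mol reaction energy in electronic energy between the separate, relaxed molecules of the two sides at ωB97M-V/def2-TZVP//B3LYP-D3(BJ)/def2-SVP in the gas phase. The blind forecast of -17.0 kcal/mol for the reaction energy in electronic energy between the separate, relaxed molecules of the two sides at ωB97M-V/def2-TZVP//B3LYP-D3(BJ)/def2-SVP in the gas phase turned out 13.0 kcal/mol too high.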